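`C(#Cc1ccc(OC)cc1)c1ccc(C(C[C@H]2[N:4](CCC2)CC)=O)cc1.[Br:7][CH2:8]C=C`

The bonds that have to change are N4-C8 and C8-Br7 in the reaction `C(#Cc1ccc(OC)cc1)c1ccc(C(C[C@H]2[N:4](CCC2)CC)=O)cc1.[Br:7][CH2:8]C=C>>C=C[CH2:8][N@+:4]1(CC)CCC[C@H]1CC(=O)c1ccc(C#Cc2ccc(OC)cc2)cc1.[Br-:7]`. N4-C8 forms and C8-Br7 breaks. What happens here is an SN2 attack on an alkyl halide by a tertiary amine. The substrate holds a saturated five-membered ring with one nitrogen atom. That nitrogen is N4: it bears an ethyl group besides its two ring carbons, and one of those ring carbons carries a methylene group joined to a ketone. The aryl ring of the ketone bears an alkyne, and the other alkyne carbon bears a methoxyphenyl group. In the allyl bromide, C8 is a methylene carbon between a vinyl group and Br7. In the product, N4 carries four carbon groups and a formal positive charge, and Br7 is a bromide ion. The ketone, the alkyne and the vinyl group appear on both sides of the arrow as drawn. Both reactants are neutral, whereas the products are a cation and an anion.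

What are the two bonds like on either side of the step? In the calculation, the allyl bromide has C8-Br7 of length 1.96 Å at the path's start, and the product has N4-C8 at 1.52 Å at the product end of the path. For what comes next, GFN2-xTB supplied both the charges and the Wiberg bond orders. How long are the two bonds at the saddle point, and what are their bond orders? The optimised structure shows N4-C8 at 1.98 Å and C8-Br7 at 2.55 Å at the saddle. The same structure has N4-C8 with a bond order of 0.37 and C8-Br7 with a bond order of 0.44. With neutral reactants and charged products, which partner gives electrons at this saddle point? Computed charges answer this: the substrate has given up charge at the saddle point, and the allyl bromide has taken up charge at the saddle point. How high, then, is the step? Both geometries and energies stem from the neural network potential OrbMol v2. For the energies, barriers count from the separated molecules, as gas-phase electronic energy, where nothing else is named. For this step the computation finds a barrier of 21.4 kcal/mol. One initial conformer lies behind the barrier. The potential mimics ωB97M-V/def2-TZVPD.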